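In `CC(=O)O[C@H:3]1[C:4](=O)[C:9](C)=[C:1]1C`, C3 carries a hydrogen and an acetoxy group, joined through the ester oxygen, while C4 is a carbonyl carbon and C9 and C1 each carry a methyl group. C4 is bonded to C3 and C9, and C1 is bonded to C3 and doubly bonded to C9. The plain structure, `CC(=O)O[C@H]1C(=O)C(C)=C1C`, is a four-membered carbon ring that holds one double bond and one ketone.

Two paths leave this reactant, and both are written with one list of bond changes, here for the first of them: `CC(=O)O[C@H:3]1[C:4](=O)[C:9](C)=[C:1]1C>>CC(=O)O/[CH:3]=[C:1](/C)[C:9](C)=[C:4]=O`. C4-C3 breaks. C4-C9 rises to a double bond, C1-C3 rises to a double bond, and C9-C1 drops to a single bond. The ring opens to a chain, and C4 ends as the central carbon of a ketene. The paths part over the geometry about the new double bond. In the Z-alkene product, `CC(=O)O/[CH:3]=[C:1](/C)[C:9](C)=[C:4]=O`, the acetoxy group on C3 stands cis to C9 and trans to the methyl group on C1. In the E-alkene product, `CC(=O)O/[CH:3]=[C:1](\C)[C:9](C)=[C:4]=O`, the acetoxy group stands trans to C9 and cis to that methyl group. The hydrogen on C3 takes the remaining position in each.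

From the structures alone, the forecaster reasoned that the opening would be conrotatory. It reasoned that the paths would differ only in the sense in which the groups on C3 would rotate as the bond broke. The forecaster pictured an outward rotation of the acetoxy group on the E-alkene path and an inward rotation on the Z-alkene path. The forecaster argued that an inward oxygen lone pair would overlap with the filled orbital of the breaking bond. It argued that an outward lone pair would mix favourably with the empty orbital of the new pi system. The forecaster mistakenly thought that an inward acetoxy group would also run into the methyl group on C1, though an inward group in fact turns away from that methyl group. It thought that a hydrogen in that inward position would cost little. The forecaster expected that the E-alkene path would have the lower barrier, and it also guessed the size of the gap between the two barriers.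

What follows is electronic energy at ωB97M-V/def2-TZVP on geometries from B3LYP-D3(BJ)/def2-SVP in the gas phase wherever nothing else is named, with each barrier counted from the reactant at its lowest located minimum. The blind forecast that the E-alkene path would have the lower barrier holds: the barrier in electronic energy above the reactant at its lowest located minimum at ωB97M-V/def2-TZVP//B3LYP-D3(BJ)/def2-SVP in the gas phase on the Z-alkene path, 40.0 kcal/mol, is higher than that on the E-alkene path, 29.3 kcal/mol. As to the size of the separation, the blind forecast of 6.0 kcal/mol for the gap by which the E-alkene path would lie below the other, both barriers taken in electronic energy above the reactant at its lowest located minimum at ωB97M-V/def2-TZVP//B3LYP-D3(BJ)/def2-SVP in the gas phase, came out 4.7 kcal/mol too small. In the calculation, the E-alkene path is favoured over the Z-alkene path, of the paths computed. The barrier in electronic energy above the reactant at its lowest located minimum at ωB97M-V/def2-TZVP//B3LYP-D3(BJ)/def2-SVP in the gas phase of the E-alkene path lies 10.7 kcal/mol below that of the Z-alkene path.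

By bond order is meant the Wiberg bond order in the IAO basis, by charge the IAO charge, at B3LYP-D3(BJ)/def2-SVP. Turning to the transition states themselves, the two paths are about the same in the C4-C3 distance, the charge on C4 and the charge on C3, all at the transition state. Position along the path is the next question: the Z-alkene transition state is late, and the E-alkene transition state is central.

The two products can be set side by side as well: the reaction energy in electronic energy between the separate, relaxed molecules of the two sides at ωB97M-V/def2-TZVP//B3LYP-D3(BJ)/def2-SVP in the gas phase on the Z-alkene path, 5.6 kcal/mol, and that on the E-alkene path, 5.1 kcal/mol, are about the same. One further comparison concerns the method that supplied the geometries: the barrier in electronic energy above the reactant at its lowest located minimum at B3LYP-D3(BJ)/def2-SVP in the gas phase on the E-alkene path, 25.1 kcal/mol, is lower than that on the Z-alkene path, 36.0 kcal/mol.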